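Start with the drawing, `C[C:1]([CH3:5])=[CH:6][N-:9][N+:7]#[C:4]C1CCCC1>>C[C:1](=[CH2:5])/[CH:6]=[N:9]\[N:7]=[CH:4]\C1CCCC1`: C4 carries a cyclopentyl group and has a triple bond to N7, while N7 has a formal plus charge and is joined to N9, which has a formal minus charge. N9 is bonded to C6, a carbon with one hydrogen and a double bond to C1, and C1 bears two methyl groups, one of them C5 with its hydrogen H5. The step drawn here, read from left to right, is a [1,6] shift of hydrogen from a methyl group, cis to the dipole on the far carbon of the vinyl group, to the nitrile carbon of an N-vinyl nitrile imine, giving an azine. This shift is one of two rival steps of this nitrile imine, and this calculation does not show it to beat the other, ring closure to a 4H-pyrazole. The molecule on the left is the nitrile imine, with its plus and minus charges on neighbouring nitrogens and no net charge. The molecule on the right is the azine, an open chain through C6, N9, N7 and C4 with no formal charges. In the azine, C4 holds the former H5, the cyclopentyl group and a double bond to N7. C5 is a methylene end with two hydrogens, and C1 carries it beside a methyl group and C6. The new bond is H5-C4 and the bond lost is H5-C5: H5 passes from C5 to C4. C5-C1 rises to a double bond, and C1-C6 drops to a single bond. C6-N9 rises to a double bond. N7-C4, drawn triple in the nitrile imine, drops to a double bond. The comparison is of electronic energies in the gas phase; the geometries come from B3LYP-D3(BJ)/def2-SVP and stay the same at both levels; reaction energies are differences between the reactant and the product, each at its lowest located minimum. This step's reaction energy reads -17.4 kcal/mol at B3LYP-D3(BJ)/def2-SVP and -22.6 kcal/mol at ωB97M-V/def2-TZVP: a shift of -5.2 kcal/mol. For this class (99 counted steps), shifts run from -8.6 kcal/mol to -5.9 kcal/mol in eight cases of ten, with a median of -7.2 kcal/mol; this step is among those counted and lies over that span. For a further step of this class, the estimate of the reaction energy at ωB97M-V/def2-TZVP is the value at B3LYP-D3(BJ)/def2-SVP less 7.2 kcal/mol, usually to within 1.4 kcal/mol (how far that span reaches from its median); such a margin covers the move from one level to the other and says nothing of the error left at the second. Applied to this step, the rule turns -17.4 kcal/mol into -24.6 kcal/mol (less 7.2 kcal/mol), where ωB97M-V/def2-TZVP gives -22.6 kcal/mol; the difference, 2.0 kcal/mol, is outside the margin; the rule aside, 5.2 kcal/mol separates the value at B3LYP-D3(BJ)/def2-SVP from the value at ωB97M-V/def2-TZVP.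

How often such an estimate holds was counted on some computed cases of the class; for further cases it may hold less often.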